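The question is which bonds change, and between which atoms, in the step `N#CC[CH2:1][c:5]1[n:7][o:4][c:6](=O)[o:8]1>>N#CC[CH2:1][N:7]=[C:5]=[O:8].O=[C:6]=[O:4]`, and how its barrier stands among the steps of its class.

The reactant `N#CC[CH2:1][c:5]1[n:7][o:4][c:6](=O)[o:8]1` carries a chain of two methylene carbons that ends in a cyano group, and C1, the methylene carbon at the inner end of that chain, sits on C5 of a five-membered ring. The ring runs C5, N7, O4, C6, O8 and back to C5. C5 thus has C1 beside it outside the ring, N7 as a doubly bonded neighbour and O8 as a singly bonded one. N7 bears no substituent and is singly bonded to O4. C6 stands between O4 and O8 and carries a carbonyl oxygen outside the ring. The cyano group and the methylene carbon next to it lie outside the bonds that change.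

As drawn, from left to right, this step is a loss of carbon dioxide from a dioxazolone to an isocyanate (the Lossen type).

Three bonds break and one forms. C1-C5 breaks and C1-N7 forms, so C1 passes from C5 to the neighbouring ring atom N7. N7-O4 breaks and C6-O8 breaks, so the ring is cut in two places: N7, C5 and O8 stay joined, and O4 stays on C6. C5-O8 rises to a double bond, and O4-C6 rises to a double bond. The products are the isocyanate `N#CC[CH2:1][N:7]=[C:5]=[O:8]`, in which N7 now bears C1 and C5 bears N7 and O8, and carbon dioxide `O=[C:6]=[O:4]`, in which C6 bears O4 and the former carbonyl oxygen.

The geometries come from B3LYP-D3(BJ)/def2-SVP; the barriers, electronic energies in the gas phase, count from the reactant at its lowest located minimum. This step's barrier reads 37.9 kcal/mol at B3LYP/def2-SVP and 38.0 kcal/mol at B3LYP-D3(BJ)/def2-SVP, a move by +0.1 kcal/mol. That move has a median of -0.3 kcal/mol in its class (213 steps computed alike) and runs from -0.6 kcal/mol to -0.2 kcal/mol in eight of ten: this step lies over the upper end of that span. Between B3LYP/def2-SVP and B3LYP-D3(BJ)/def2-SVP the class's median move is small, -0.3 kcal/mol: on a next step of this class computed alike it is the allowance that counts: 0.3 kcal/mol around the barrier at B3LYP/def2-SVP with the median added, as in eight of ten or more of these steps. On this step itself 37.9 kcal/mol with the median added gives 37.6 kcal/mol, 0.4 kcal/mol from the 38.0 kcal/mol at B3LYP-D3(BJ)/def2-SVP: outside that allowance; taken as it is, the barrier at B3LYP/def2-SVP misses that at B3LYP-D3(BJ)/def2-SVP by 0.1 kcal/mol; this step is itself among the 213 steps counted.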